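The bonds to be made and broken are read from the labelled reaction `[cH:8]1[cH:5][n:9][n:2][cH:10][n:1]1.CO/[CH:3]=[CH:4]/C#N>>CO[C@@H:3]1[C@H:10]2[N:2]=[N:9][C@H:5]([CH:8]=[N:1]2)[C@H:4]1C#N`. The step drawn here, read from left to right, is a Diels-Alder reaction of an azine with an alkene. Two bonds form, both between carbon atoms: C5-C4 and C10-C3. None of the drawn bonds breaks outright; every other change is a change of bond order within the two reactants. The azine is a six-membered ring of three nitrogen and three carbon atoms, with N9 and N2 adjacent, C10 between N2 and N1, and C8 and C5 adjacent on the path from N1 to N9. Each ring carbon carries one hydrogen, and the ring has no other substituent. The alkene is an open chain with one double bond, C4-C3. C3 bears a methoxy group and one hydrogen, C4 bears a cyano group and one hydrogen, and the two groups stand trans across that double bond as drawn. The new bonds join C5 and C10, which stand opposite each other in the ring, to the alkene: C5 to the cyano-bearing C4, and C10 to the methoxy-bearing C3. Within the ring, N9-N2 rises to a double bond and C8-N1 rises to a double bond, while C5-N9, N2-C10, C8-C5 and C10-N1 each drop to a single bond. In the alkene part, C4-C3 drops to a single bond. The product is bicyclic: the bridgeheads C5 and C10 each bear one hydrogen and are linked by three bridges of two atoms, namely the pair N9 and N2, the pair C8 and N1, and the pair C4 and C3, which carries the cyano and methoxy groups. C3, C4, C5 and C10 are drawn as stereocentres. Counted from the separated molecules; in this class two molecules meet at the saddle point; all at B3LYP-D3(BJ)/def2-SVP, geometries and harmonic frequencies too, as ideal gases at 298.15 K and 1 atm each. From electronic to Gibbs free energy a barrier adds three changes: zero-point energy, thermal enthalpy, and entropy times minus the temperature. A correction of +14.3 kcal/mol leads from 26.9 kcal/mol in electronic energy to 41.2 kcal/mol in free energy. Two molecules become one unit at the saddle point, so free motion turns into vibration: the entropy term alone comes to +14.0 kcal/mol. Over 223 counted reactions of the class: a median of +16.0 kcal/mol, +15.1 kcal/mol to +17.0 kcal/mol for four in five; here it lies under that range. For a further reaction of the class: its electronic barrier plus 16.0 kcal/mol, margin 1.0 kcal/mol: enough in at least four of five counted reactions. Here: 42.9 kcal/mol by the sum, 41.2 kcal/mol by the calculation: 1.7 kcal/mol apart, outside the margin.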